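`FC(F)[CH2:4][OH:3].CC(C)(C)/[CH:1]=[N:7]/C`

Two fluorines sit on the carbon next to C4 in the left-hand molecule of `FC(F)[CH2:4][OH:3].CC(C)(C)/[CH:1]=[N:7]/C>>FC(F)[CH:4]=[O:3].CC(C)(C)[CH2:1][NH:7]C`. C4 also carries O3 and H4, and O3 carries H3. In the other molecule a tert-butyl group sits on C1, a double bond joins C1 to N7, and a methyl group sits on N7. Neither molecule holds a ring.

As drawn, from left to right, this step is an uncatalysed transfer of two hydrogens from an alcohol to an imine.

Read across the arrow, H4 moves from C4 to C1 and H3 moves from O3 to N7. H4-C1 and H3-N7 form; H4-C4 and O3-H3 break. C4-O3 rises to a double bond, and C1-N7 drops to a single bond. On the right, O3 is still bonded to C4 and N7 is still bonded to C1, while the fluorine-bearing carbon and the tert-butyl group stay in their places.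

How high does the saddle point between these two ends lie? From which starting point is that height counted, and what does the level of theory do to it?

Any height needs a convention: what follows is electronic energy at ωB97M-V/def2-TZVP on geometries from B3LYP-D3(BJ)/def2-SVP in the gas phase, with each barrier counted from the separated molecules, wherever nothing else is named. For this saddle point the calculation gives a 27.8 kcal/mol barrier at ωB97M-V/def2-TZVP//B3LYP-D3(BJ)/def2-SVP in the gas phase, in electronic energy, above the separated molecules.

That count begins with the alcohol and the imine apart. The two can also begin as a complex, which is a minimum at the reactant end of the path. What is the height from there? The same saddle point stands at a 37.3 kcal/mol barrier at ωB97M-V/def2-TZVP//B3LYP-D3(BJ)/def2-SVP in the gas phase, in electronic energy, above the complex of the two partners.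

How wide is the gap between these two zeros at the level that built the geometries? Counted from the complex of the two partners the barrier in electronic energy at B3LYP-D3(BJ)/def2-SVP in the gas phase is 15.4 kcal/mol higher than counted from the separated molecules. The depth of the complex is no sharp number here: in a double-zeta basis close partners borrow each other's basis functions, and that lowers both the complex and the transition state by a few kcal/mol against the separated molecules.

What do other levels make of the same structures? Keeping the structures of the saddle point and of the minima on both sides as B3LYP-D3(BJ)/def2-SVP gave them, the barrier in electronic energy above the separated molecules in the gas phase is 16.4 kcal/mol at B3LYP-D3(BJ)/def2-SVP, 18.1 kcal/mol at B3LYP-D3(BJ)/6-31G(d), 25.5 kcal/mol at ωB97X-D/def2-TZVP and 27.8 kcal/mol at ωB97M-V/def2-TZVP. Two shifts measure this against the level of the geometries. Going from B3LYP-D3(BJ)/def2-SVP to B3LYP-D3(BJ)/6-31G(d)//B3LYP-D3(BJ)/def2-SVP, in electronic energy in the gas phase, raises the barrier, counted from the separated molecules, by 1.7 kcal/mol. Going from B3LYP-D3(BJ)/def2-SVP to ωB97X-D/def2-TZVP//B3LYP-D3(BJ)/def2-SVP, in electronic energy in the gas phase, raises the barrier, counted from the separated molecules, by 9.1 kcal/mol.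

What does a continuum solvent around the molecules do to this barrier? For one solvent in two continuum models, going from the gas phase to a conductor-like polarizable continuum model of acetonitrile at B3LYP-D3(BJ)/def2-SVP, in electronic energy, moves the barrier, counted from the separated molecules, by 0.9 kcal/mol: the two values count as about the same, and going from the gas phase to the SMD (solvation model based on density) continuum model of acetonitrile at B3LYP-D3(BJ)/def2-SVP, in electronic energy, moves the barrier, counted from the separated molecules, by 1.0 kcal/mol: the two values count as about the same. For the second solvent, again in two models, going from the gas phase to a conductor-like polarizable continuum model of toluene at B3LYP-D3(BJ)/def2-SVP, in electronic energy, moves the barrier, counted from the separated molecules, by 0.6 kcal/mol: the two values count as about the same, and going from the gas phase to the SMD (solvation model based on density) continuum model of toluene at B3LYP-D3(BJ)/def2-SVP, in electronic energy, moves the barrier, counted from the separated molecules, by 0.6 kcal/mol: the two values count as about the same.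

Where does the step lead, once the saddle point is passed?

The path ends with a 12.0 kcal/mol reaction energy at ωB97M-V/def2-TZVP//B3LYP-D3(BJ)/def2-SVP in the gas phase, in electronic energy, between the minima at the two ends of the path. It also carries a 12.4 kcal/mol reaction energy at B3LYP-D3(BJ)/def2-SVP in the gas phase, in electronic energy, between the minima at the two ends of the path.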